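Student: Here is a step I cannot read yet: what happens to its bonds, and how high is the barrier?

Tutor: Start from the drawing, `CC(C)/[C:1](=[C:4](\C)[N-:7][N+:10]#[C:9]C)[CH3:6]>>CC(C)[C:1](/[C:4](C)=[N:7]\[N:10]=[CH:9]\C)=[CH2:6]`: H6-C9 has to form and H6-C6 has to break. As drawn, from left to right, this step is a [1,6] shift of hydrogen from a methyl group, cis to the dipole on the far carbon of the vinyl group, to the nitrile carbon of an N-vinyl nitrile imine, giving an azine. This shift is one of two rival steps of this nitrile imine, and this calculation does not show it to beat the other, ring closure to a 4H-pyrazole.

Now read the left side atom by atom. C6 is a methyl carbon on C1, and C1 also bears an isopropyl group. C1 is drawn double to C4, and C4 bears a methyl group and N7. N7 carries the formal negative charge, N10 carries the formal positive charge, and C9, drawn triple to N10, bears a methyl group. On the right, the multiple bonds stand in new places: C6-C1 rises to a double bond, C1-C4 drops to a single bond, C4-N7 rises to a double bond, and N10-C9 is drawn double in place of triple.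

Two questions stay open. How far have the bonds to H6 come at the saddle point, and where does the rest of the chain stand there?

Take the lengths at the two ends of the path: the structures have H6-C6 measuring 1.11 Å at the reactant end of the path and H6-C9 measuring 1.11 Å at the product end of the path. The saddle point has lengths of 1.39 Å for H6-C9 and 1.33 Å for H6-C6 at the transition state. By bond order is meant the Wiberg bond order in the IAO basis, by charge the IAO charge, at B3LYP-D3(BJ)/def2-SVP. In those terms, H6-C6 has made 46% of its change in bond order at the transition state, and H6-C9 has made 44% of its change in bond order. At the transition state, H6-C6 and H6-C9 are about equally far along.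

What of the chain between the two carbons? The optimised saddle point has a bond order of 1.28 for C6-C1 at the transition state, a bond order of 1.45 for C1-C4 and a bond order of 1.31 for C4-N7. Toward C9 it has a bond order of 1.36 for N10-N7 and a bond order of 1.97 for N10-C9.

Does H6 change its charge on the way across? It carries 0.13 e on H6 at the reactant end of the path and 0.12 e on H6 at the transition state.

Where does this point lie between reactant and product? The transition state is central, with a synchronicity of 0.98 at the transition state. Along the path the bonds change in one stage.

Now your question about the height. Unless something else is named, barriers are counted from the minimum at the reactant end of the path and given in electronic energy, in the gas phase, at ωB97M-V/def2-TZVP//B3LYP-D3(BJ)/def2-SVP. The calculation gives a barrier of 22.0 kcal/mol in electronic energy above the minimum at the reactant end of the path at ωB97M-V/def2-TZVP//B3LYP-D3(BJ)/def2-SVP in the gas phase. The step ends with a reaction energy of -30.5 kcal/mol in electronic energy between the minima at the two ends of the path at ωB97M-V/def2-TZVP//B3LYP-D3(BJ)/def2-SVP in the gas phase.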